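`[CH:7]#[N+:9][CH2-:5].CC[C:1]#[C:2]C(=O)OC`

Notes to self on this cycloaddition. Two bonds have to be made: C7-C1 forms and C5-C2 forms. Nothing is marked as breaking. The whole change, with labels, is `[CH:7]#[N+:9][CH2-:5].CC[C:1]#[C:2]C(=O)OC>>CC[C:1]1=[C:2](C(=O)OC)[CH2:5][N:9]=[CH:7]1`.

The partners as drawn. `[CH:7]#[N+:9][CH2-:5]` is a chain of three heavy atoms: C7 carries one hydrogen and is drawn with a triple bond to N9, N9 holds the formal positive charge, and the methylene end C5 holds the formal negative charge. `CC[C:1]#[C:2]C(=O)OC` is an alkyne: C1 bears the ethyl group and C2 bears the methyl ester group. In the product `CC[C:1]1=[C:2](C(=O)OC)[CH2:5][N:9]=[CH:7]1` the ethyl group is still on C1 and the ester group is still on C2. C7 is joined to C1 and C5 is joined to C2, so a ring closes, and as drawn it has five members: C1, C2, C5, N9, C7. Inside that ring the alkyne triple bond C1-C2 drops to a double bond, and so does the triple bond C7-N9. C5 stays a methylene group in the ring.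

Questions to carry along the path. How long are the two new contacts at the points visited, and what bond orders go with them? Where on the path does the transition state lie? How high is the barrier? Does everything happen in a single go, or are there separate episodes?

Conventions, said once. For bonding, the bond orders are of Wiberg's kind, in the IAO basis. For energies, what follows is electronic energy at B3LYP-D3(BJ)/def2-SVP in the gas phase wherever nothing else is named, with each barrier counted from the complex of the two partners.

Start at the reactant end, eyes on the two carbon-carbon contacts between the partners. The calculation finds that 2% into the stretch of the path in which the bonds change, the electronic energy at B3LYP-D3(BJ)/def2-SVP in the gas phase stands at 7.4 kcal/mol above the complex of the two partners; C7-C1 is 2.68 Å long (bond order 0.08), C5-C2 is 2.85 Å long (0.04).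

Next thing to locate is the top of the profile. On the same scale, the transition state comes at 26% of the stretch of the path in which the bonds change. As a verdict on its position, judged by how far the bond changes have come, the transition state is early.

Now move past the top and look at the same two contacts again, lengths and bond orders side by side. Here 49% into the stretch of the path in which the bonds change, the electronic energy at B3LYP-D3(BJ)/def2-SVP in the gas phase stands at 0.9 kcal/mol above the complex of the two partners; C7-C1 is 1.96 Å long (bond order 0.62), C5-C2 is 2.37 Å long (0.41).

Each new bond also has a midpoint of its own change that can be read separately. In the computed path, C7-C1 reaches half of its change at 45% of the stretch of the path in which the bonds change. For the other contact, C5-C2 reaches half of its change at 56% of that stretch.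

As for the shape of the whole event, along the path the bonds change in one stage.

Last, the height of the climb itself. The path's own top corresponds to a barrier of 10.4 kcal/mol in electronic energy above the complex of the two partners at B3LYP-D3(BJ)/def2-SVP in the gas phase. On the same geometries the second method returns a barrier of 11.2 kcal/mol in electronic energy above the complex of the two partners at ωB97M-V/def2-TZVP//B3LYP-D3(BJ)/def2-SVP in the gas phase.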